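`C[S@:2](=[N:9]S(=O)(=O)c1ccco1)[C:1](C)(C)[CH3:8]`

The sulfur atom S2 of the reactant carries three groups: a methyl group, a tert-butyl group attached through its quaternary carbon C1, and the nitrogen N9, joined to S2 by a double bond as drawn. N9 in turn bears a sulfonyl group, and that sulfonyl group is attached to a furan ring. C8 is one of the three methyl carbons on C1, and H8 is one of the hydrogens on C8. The reaction as drawn is `C[S@:2](=[N:9]S(=O)(=O)c1ccco1)[C:1](C)(C)[CH3:8]>>C[S:2][NH:9]S(=O)(=O)c1ccco1.C[C:1](C)=[CH2:8]`. The left side holds one molecule and the right side holds two. Reading across the arrow, H8-N9 forms, H8-C8 breaks and C1-S2 breaks. C8-C1 rises to a double bond, and S2-N9 drops to a single bond. The sulfur keeps its methyl group and stays attached to the nitrogen. The step drawn here, read from left to right, is a syn elimination of a sulfilimine over five centres, the nitrogen taking the beta hydrogen, giving an alkene and a sulfenamide.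

The saddle point of this step and the minima on both sides were optimised at B3LYP-D3(BJ)/def2-SVP in the gas phase, and each other level named below is a single point on those structures. How high does the saddle point stand above the reactant at the level of its optimisation? What height do the other levels assign to it? What energy separates the two sides of the arrow at each level? And how far does each barrier lie from the value at the level of the optimisation?

From here on, energies are given in electronic energy at B3LYP-D3(BJ)/def2-SVP in the gas phase and a barrier is counted from the reactant at its lowest located minimum, unless something else is named. For this step the calculation finds a barrier of 20.4 kcal/mol in electronic energy above the reactant at its lowest located minimum at B3LYP-D3(BJ)/def2-SVP in the gas phase. The first single point on the saddle point and its minima yields a barrier of 19.4 kcal/mol in electronic energy above the reactant at its lowest located minimum at B3LYP/def2-SVP//B3LYP-D3(BJ)/def2-SVP in the gas phase. The second single point yields a barrier of 27.3 kcal/mol in electronic energy above the reactant at its lowest located minimum at M06-2X/6-311+G(d,p)//B3LYP-D3(BJ)/def2-SVP in the gas phase. The third brings a barrier of 29.0 kcal/mol in electronic energy above the reactant at its lowest located minimum at M06-2X/6-31G(d)//B3LYP-D3(BJ)/def2-SVP in the gas phase.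

Now the right side of the arrow against the left. For the sulfenamide and the alkene, the computed value is a reaction energy of 0.2 kcal/mol in electronic energy between the separate, relaxed molecules of the two sides at B3LYP-D3(BJ)/def2-SVP in the gas phase. The first single point yields a reaction energy of -9.8 kcal/mol in electronic energy between the separate, relaxed molecules of the two sides at B3LYP/def2-SVP//B3LYP-D3(BJ)/def2-SVP in the gas phase. The second yields a reaction energy of -0.1 kcal/mol in electronic energy between the separate, relaxed molecules of the two sides at M06-2X/6-311+G(d,p)//B3LYP-D3(BJ)/def2-SVP in the gas phase. The third brings a reaction energy of 2.6 kcal/mol in electronic energy between the separate, relaxed molecules of the two sides at M06-2X/6-31G(d)//B3LYP-D3(BJ)/def2-SVP in the gas phase.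

What separates each single-point barrier from the barrier at the level of the optimisation? For the first of them, in electronic energy in the gas phase, the change from B3LYP-D3(BJ)/def2-SVP to B3LYP/def2-SVP//B3LYP-D3(BJ)/def2-SVP moves the barrier, counted from the reactant at its lowest located minimum, by 1.0 kcal/mol: the two values count as about the same. For the second, in electronic energy in the gas phase, the change from B3LYP-D3(BJ)/def2-SVP to M06-2X/6-311+G(d,p)//B3LYP-D3(BJ)/def2-SVP raises the barrier, counted from the reactant at its lowest located minimum, by 6.9 kcal/mol. For the third, in electronic energy in the gas phase, the change from B3LYP-D3(BJ)/def2-SVP to M06-2X/6-31G(d)//B3LYP-D3(BJ)/def2-SVP raises the barrier, counted from the reactant at its lowest located minimum, by 8.6 kcal/mol. Outside that comparison, ωB97M-V/def2-TZVP, which benchmarks usually find more accurate, gives this step a barrier of 32.6 kcal/mol and a reaction energy of +5.0 kcal/mol on the same geometries. In electronic energy the step is therefore uphill, not downhill.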